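`C[CH:4]([C:8]#N)[C:9](=O)[O:3]N`

Four bonds carry this fragmentation. O3-C8 forms, C4-C8 breaks and C9-O3 breaks, and C4-C9 rises to a double bond. In the starting ester `C[CH:4]([C:8]#N)[C:9](=O)[O:3]N`, C4 bears a methyl group, the cyano carbon C8 and the carbonyl carbon C9, and C9 is joined through O3 to an amino group. The products are `C[CH:4]=[C:9]=O`, in which C4 and C9 are joined by a double bond as drawn, and `N#[C:8][O:3]N`, in which O3 has taken up the cyano carbon. The cyano group thus changes its partner from C4 to O3 while O3 gives up C9. At the saddle point the reacting atoms C4, C8, O3 and C9 form a ring of four atoms.

The saddle point and the minima on both sides of it were optimised at B3LYP-D3(BJ)/def2-SVP in the gas phase; the other levels considered in this discussion are single points on those structures. What remains open is a matter of numbers. How high is the barrier of this exchange? What does the step cost between its two end points? And by how much does the barrier move when the level is changed on these structures?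

A convention comes before any energy: what follows is electronic energy at B3LYP-D3(BJ)/def2-SVP in the gas phase wherever nothing else is named, with each barrier counted from the minimum at the reactant end of the path.

For the climb to the four-membered arrangement, keeping the structures of the saddle point and of the minima on both sides as B3LYP-D3(BJ)/def2-SVP gave them, the barrier in electronic energy above the minimum at the reactant end of the path in the gas phase is 82.8 kcal/mol at B3LYP-D3(BJ)/def2-SVP, 83.0 kcal/mol at B3LYP/def2-SVP, 89.0 kcal/mol at M06-2X/def2-TZVP and 87.9 kcal/mol at ωB97M-V/def2-TZVP.

The reaction energies are taken in the same order of levels. The geometry's own level yields a reaction energy in electronic energy between the minima at the two ends of the path at B3LYP-D3(BJ)/def2-SVP in the gas phase that comes to 47.7 kcal/mol. Next comes a reaction energy in electronic energy between the minima at the two ends of the path at B3LYP/def2-SVP//B3LYP-D3(BJ)/def2-SVP in the gas phase that comes to 46.7 kcal/mol. The third entry is a reaction energy in electronic energy between the minima at the two ends of the path at M06-2X/def2-TZVP//B3LYP-D3(BJ)/def2-SVP in the gas phase that comes to 48.7 kcal/mol. The series closes with a reaction energy in electronic energy between the minima at the two ends of the path at ωB97M-V/def2-TZVP//B3LYP-D3(BJ)/def2-SVP in the gas phase that comes to 49.8 kcal/mol.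

There remain the shifts of the barrier against the level of the optimisation, which apply to this one saddle point and to these levels alone. As the opening comparison, in electronic energy in the gas phase, the change from B3LYP-D3(BJ)/def2-SVP to B3LYP/def2-SVP//B3LYP-D3(BJ)/def2-SVP moves the barrier, counted from the minimum at the reactant end of the path, by 0.1 kcal/mol, which counts as about the same. For the next level in the series, in electronic energy in the gas phase, the change from B3LYP-D3(BJ)/def2-SVP to M06-2X/def2-TZVP//B3LYP-D3(BJ)/def2-SVP raises the barrier, counted from the minimum at the reactant end of the path, by 6.2 kcal/mol. For the remaining level, in electronic energy in the gas phase, the change from B3LYP-D3(BJ)/def2-SVP to ωB97M-V/def2-TZVP//B3LYP-D3(BJ)/def2-SVP raises the barrier, counted from the minimum at the reactant end of the path, by 5.1 kcal/mol.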